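Given `c1(-c2c3ccccc3n(C)c2)nc([C@H]2[N:1]3C[C@@H](C2)CC3)sn1.c1([CH2:3][Br:2])ccc(cc1)F>>Cn1cc(-c2nsc([C@@H]3C[C@H]4CC[N@+:1]3([CH2:3]c3ccc(F)cc3)C4)n2)c2ccccc21.[Br-:2]`, the forecaster reasoned that N1 should attack C3 from behind while bromide leaves. In kind, the step is a substitution of halide by a tertiary amine. In the reactants N1 is a neutral ring nitrogen bonded to three carbons, and C3 is a methylene group between the fluorinated benzene ring and Br2. In the products N1 bears four carbons and a positive charge, and Br2 is a bromide ion. N1-C3 forms and C3-Br2 breaks.

The forecaster argued that two neutral partners would have to separate charge with only each other for support, and it expected that cost to show in the barrier. The forecaster expected several features to ease the step. It reasoned that the tied-back cage should leave the lone pair on N1 exposed and cheap to pyramidalise. It judged that C3 should be open to approach and that the benzene ring should conjugate with that carbon at the transition state. The forecaster mistakenly assumed that the large substrate could spread the positive charge over its indole and thiadiazole rings, which are in fact cut off from N1 by a saturated carbon. Against that, the forecaster expected the thiadiazole ring next to N1 to pull electrons away and weaken the nitrogen as a nucleophile. It thought the contact between the fluorobenzyl ring and the other rings should be partly given up at the transition state, which would add to the cost. The forecaster concluded with one figure for the barrier. For the geometry it pictured benzylic transition states as loose, and it expected C3-Br2 to be well stretched while N1-C3 would stay longer than in the product.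

Behind the coordinates and energies stands OrbMol v2, a neural network potential. Counting starts at the two partners' complex, in gas-phase free energy (low modes treated after Grimme, 298 K, 1 atm), unless noted. For this step the calculation finds a barrier of 31.9 kcal/mol. The blind guess of 17.0 kcal/mol for the barrier lies 14.9 kcal/mol under the calculated value. A single initial conformer stands behind the barrier.

Next comes the structure at the saddle point. GFN2-xTB gave both the charges and the Wiberg bond orders. The two changing bonds carry N1-C3 with a bond order of 0.37 at the transition state and C3-Br2 with a bond order of 0.43. Around C3 the computed structure shows an angle N1-C3-Br2 of 157° in the transition structure.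

The forming bond comes out as N1-C3 at 1.51 Å at the path's product end, beside N1-C3 measuring 1.96 Å at the saddle point. The forecast of 2.07 Å for N1-C3 is 0.11 Å longer than the calculated value. The breaking bond shows C3-Br2 at 1.97 Å at the reactant end, beside C3-Br2 measuring 2.62 Å at the saddle. For the leaving bromide, the forecast of 2.50 Å for C3-Br2 is 0.12 Å shorter than the calculated value. The potential imitates ωB97M-V/def2-TZVPD.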